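Two bonds have to break in `C[N:2]1[CH2:4][C@@H:9](C(F)(F)F)[C:1]1=O>>C[N:2]=[C:1]=O.FC(F)(F)[CH:9]=[CH2:4]`: C9-C1 and C4-N2. As drawn, from left to right, this step is a [2+2] cycloreversion of a beta-lactam to an alkene and an isocyanate. The reactant `C[N:2]1[CH2:4][C@@H:9](C(F)(F)F)[C:1]1=O` is a four-membered ring of N2, C4, C9 and C1. N2 is an amide nitrogen: it carries a methyl group and is bonded to the carbonyl carbon C1. C4 is a methylene carbon between N2 and C9. C9 bears one hydrogen and the trifluoromethyl group and is a stereocentre. C1 carries the carbonyl oxygen and closes the ring between C9 and N2. Loss of the two ring bonds gives two separate molecules. In the same step, C9-C4 rises to a double bond and N2-C1 rises to a double bond. In the alkene `FC(F)(F)[CH:9]=[CH2:4]`, C4 is a methylene end, and C9 bears its hydrogen and the trifluoromethyl group on the new double bond. In the isocyanate `C[N:2]=[C:1]=O`, C1 now bears a double bond to N2 beside its double bond to oxygen, and N2 keeps the methyl group. Both barriers are electronic energies in the gas phase, counted from the reactant at its lowest located minimum, on geometries from B3LYP-D3(BJ)/def2-SVP. The barrier of this step: 59.1 kcal/mol at B3LYP/def2-SVP; 58.9 kcal/mol at B3LYP-D3(BJ)/def2-SVP; the move, -0.2 kcal/mol. Of its class 43 steps are computed alike: for them that move has a median of 0.0 kcal/mol, and eight of ten lie between -0.4 kcal/mol and +0.3 kcal/mol: this step lies inside that span. In the median the class hardly moves, by 0.0 kcal/mol: what matters is the allowance; what carries over to a next step computed alike is the barrier at B3LYP/def2-SVP plus the class's median, with an allowance of 0.4 kcal/mol, as an estimate of the barrier at B3LYP-D3(BJ)/def2-SVP: the sum lay that near in eight of ten or more of the steps counted. Two distances for this step: 0.2 kcal/mol between its barriers at B3LYP/def2-SVP and at B3LYP-D3(BJ)/def2-SVP as they stand, 0.2 kcal/mol once the median is added (59.1 kcal/mol): the latter is within the allowance. This step is itself among the 43 steps counted.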